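Student: how do I work out what happens when these two molecules meet, and how high the climb is?

Here is the problem. Take the reaction `C[C:8](N)=[CH2:3].C=[C:6]=[CH:4][CH2:9]N>>C=[C:6](/[CH:4]=[CH:9]\N)[C:8](C)(N)[CH3:3]`. What is the barrier, and what are the distances of the three forming and breaking bonds at the transition state? The energies are electronic energies at B3LYP-D3/TZVP in the gas phase, each side as the set optimised it, each molecule on its own: the energies and the saddle point come from the RGD1 data set, which assigned the saddle point to this reaction with a trained classifier and reports no path followed from it at a DFT level. Ours are the bond orders (Wiberg, IAO basis) and the IAO charges, at B3LYP-D3(BJ)/def2-SVP on the set's geometries.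

Begin with the drawn structures. In `C[C:8](N)=[CH2:3]`, C8 carries a methyl group and an amino group and is doubly bonded to the methylene carbon C3. In `C=[C:6]=[CH:4][CH2:9]N`, C6 is the middle carbon of an allene, C4 is its neighbour, and C9 bears the amino group and the hydrogen H9. In the product `C=[C:6](/[CH:4]=[CH:9]\N)[C:8](C)(N)[CH3:3]`, C8 is bonded to C6, and the former H9 sits on C3.

Read off the changes. C8-C6 forms and C3-H9 forms, while C9-H9 breaks. C8-C3 drops to a single bond, C6-C4 drops to a single bond, and C4-C9 rises to a double bond. The reacting atoms C3, C8, C6, C4, C9 and H9 form a ring of six atoms at the transition state.

Where does the hydrogen sit, and how close are the two carbons? The optimised saddle point has 1.30 Å for C3-H9 and 2.72 Å for C8-C6 and 1.49 Å for C9-H9 at the transition state.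

Which of the two new bonds has come further there? In bond order, C3-H9 has made 58% of its change in bond order, and C8-C6 has made 21% of its change in bond order.

How high is the climb? The calculation finds a barrier of 34.2 kcal/mol above the separate reactants.

What does the product side give back? The computed balance is a reaction energy that comes to -36.4 kcal/mol.

And the way back? It faces a reverse barrier of 70.6 kcal/mol above the product.

In short: a barrier of 34.2 kcal/mol above the separate reactants at B3LYP-D3/TZVP; C3-H9 at 1.30 Å and C8-C6 at 2.72 Å and C9-H9 at 1.49 Å at the transition state.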